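`CC(=O)[CH:5]=[N+:2]=[N-:6].C[C:8](C)=[CH2:3]`

An acetyl group sits on C5 and two methyl groups sit on C8 in the reaction `CC(=O)[CH:5]=[N+:2]=[N-:6].C[C:8](C)=[CH2:3]>>CC(=O)[C@@H:5]1[N:2]=[N:6][C:8](C)(C)[CH2:3]1`. As drawn, from left to right, this step is a 1,3-dipolar cycloaddition of a diazo compound to an alkene.

The diazo compound `CC(=O)[CH:5]=[N+:2]=[N-:6]` holds a chain of three atoms, C5, N2 and N6, with a double bond between each neighbouring pair. N2 carries a formal positive charge and the terminal N6 a formal negative charge. C5 is the carbon end of that chain. Beyond N2, it bears one hydrogen and the carbonyl carbon of the acetyl group, and the oxygen and methyl group of the acetyl group take no part in the bonds that change. The alkene `C[C:8](C)=[CH2:3]` has its double bond between C3 and C8. These two atoms differ as drawn: C3 is a methylene end with two hydrogens, and C8 bears two methyl groups and no hydrogen.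

Two bonds form, and each links an end of the three-atom chain to an end of the alkene. C5-C3 is a new bond between the carbon end of the diazo compound and the methylene end. N6-C8 is a new bond between the terminal nitrogen and the carbon with the two methyl groups. C5-N2 drops to a single bond in the same step. C3-C8 drops to a single bond as well. At the saddle point the reacting atoms form a ring of five atoms, and the calculation describes the carbonyl of the acetyl group as s-trans to the reacting C5-N2 double bond.

The product `CC(=O)[C@@H:5]1[N:2]=[N:6][C:8](C)(C)[CH2:3]1` holds a new five-membered ring of three carbons and two adjacent nitrogens, with a double bond between N2 and N6 and no formal charge left. The acetyl group stands on the ring carbon C5, which keeps its hydrogen and is drawn as a defined stereocentre, and the two methyl groups stand on C8 next to N6.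

Counted from the separated molecules; in this class two molecules meet at the saddle point; all at B3LYP-D3(BJ)/def2-SVP, geometries and harmonic frequencies too, as ideal gases at 298.15 K and 1 atm each. A Gibbs free energy of activation adds to the electronic barrier the changes in zero-point energy, thermal enthalpy and, times minus the temperature, entropy. In electronic energy 16.3 kcal/mol, in free energy 29.9 kcal/mol: this reaction's correction comes to +13.6 kcal/mol. The entropy term alone comes to +13.0 kcal/mol: at the saddle point two molecules move as one unit, and free motion has turned into vibration. Four in five of 641 counted reactions of the class show a correction from +13.4 kcal/mol to +15.5 kcal/mol, median +14.4 kcal/mol; here it lies inside that range. Among these reactions a correction of +14.4 kcal/mol brought the electronic barrier to the one in free energy, within a margin of 1.1 kcal/mol, in at least four cases in five. This reaction's own sum, 30.7 kcal/mol, misses the computed 29.9 kcal/mol by 0.8 kcal/mol: inside the margin.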